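`FC(F)(F)c1ccc([C@@H:5]([CH:4]=[CH2:9])[O:2][C:1](C(Cl)(Cl)Cl)=[NH:6])cc1`

A: On the left, C5 carries the aryl ring with its trifluoromethyl group, the vinyl group made of C4 and C9, and O2. O2 links C5 to C1, and C1 carries the trichloromethyl group and the imine nitrogen N6. The reaction as drawn is `FC(F)(F)c1ccc([C@@H:5]([CH:4]=[CH2:9])[O:2][C:1](C(Cl)(Cl)Cl)=[NH:6])cc1>>FC(F)(F)c1ccc(/[CH:5]=[CH:4]\[CH2:9][NH:6][C:1](C(Cl)(Cl)Cl)=[O:2])cc1`.

B: What kind of step is that?

A: As drawn, from left to right, this step is a [3,3]-sigmatropic rearrangement of an allylic imidate to an amide (the Overman type).

B: Which bonds does the drawing change?

A: N6-C9 forms and O2-C5 breaks. C1-O2 rises to a double bond and N6-C1 drops to a single bond. C5-C4 rises to a double bond and C4-C9 drops to a single bond.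

B: What would one expect from these structures alone?

A: The forecaster expected a single concerted stage with no intermediate. It reasoned that O2-C5 would break ahead of N6-C9 forming, because C5 next to the aryl ring could carry a developing positive charge. The forecaster judged that the transition state should sit roughly midway along the path.

B: And the height of the barrier?

A: The forecaster expected the trifluoromethyl group to raise the barrier a little. It guessed the height by analogy with other aryl-substituted allylic imidates.

B: Then let us go along the path. What are the conventions?

A: For the numbers, the level is B3LYP-D3(BJ)/def2-SVP in the gas phase and the energies are given in electronic energy, unless something else is named; a barrier is counted from the minimum at the reactant end of the path. The path computed for this step runs through the chair saddle point. Charges are IAO charges and bond orders are Wiberg bond orders in the IAO basis.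

B: What lengths do N6-C9 and O2-C5 have near the beginning of the stretch?

A: 2% into the stretch of the path in which the bonds change, the electronic energy at B3LYP-D3(BJ)/def2-SVP in the gas phase stands at 16.7 kcal/mol above the minimum at the reactant end of the path; N6-C9 is 2.64 Å long (bond order 0.03), O2-C5 is 1.53 Å long (0.81).

B: Where does the transition state lie?

A: The transition state lies at 41% of the stretch of the path in which the bonds change.

B: How high is it?

A: The single-point energies on that geometry give a 34.9 kcal/mol barrier in electronic energy above the minimum at the reactant end of the path at ωB97M-V/def2-TZVP//B3LYP-D3(BJ)/def2-SVP in the gas phase. On the geometry's own level the calculation has a 27.1 kcal/mol barrier in electronic energy above the minimum at the reactant end of the path at B3LYP-D3(BJ)/def2-SVP in the gas phase. The blind forecast of 26.0 kcal/mol for the barrier in electronic energy above the minimum at the reactant end of the path at B3LYP-D3(BJ)/def2-SVP in the gas phase came out 1.1 kcal/mol too low, which counts as a hit.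

B: And its place on the way?

A: Regarding the position of the saddle point, the blind forecast that the transition state would be central holds: the two forming and breaking bonds have made 42% of their change in bond order at the transition state, on average: by that measure (under 40% early, over 60% late) it is central; where it lies on the way, in per cent of the stretch, is another measure. The blind forecast that the path would run in one stage holds: the path has a single stage.

B: Do the two bonds change together or one after the other?

A: The forecast that O2-C5 would change before N6-C9 along the path holds: along the path N6-C9 lags behind O2-C5. O2-C5 is half changed at 34% of the stretch of the path in which the bonds change, and N6-C9 is half changed at 62% of that stretch.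

B: What do N6-C9 and O2-C5 look like beyond the saddle point?

A: 50% into the stretch of the path in which the bonds change, the electronic energy at B3LYP-D3(BJ)/def2-SVP in the gas phase stands at 26.3 kcal/mol above the minimum at the reactant end of the path; N6-C9 is 2.21 Å long (bond order 0.34), O2-C5 is 2.10 Å long (0.25). At 50% of that stretch the path is not yet at its end: the energy there lies 49.6 kcal/mol above the minimum at the product end of the path. The step as a whole comes out with a -23.3 kcal/mol reaction energy in electronic energy between the minima at the two ends of the path at B3LYP-D3(BJ)/def2-SVP in the gas phase.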